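Bonds to make and break in `CC[C:2]#[N+:8][CH2-:1].CCS[CH:7]=[CH2:9]>>CCS[C@@H:7]1[CH2:1][N:8]=[C:2](CC)[CH2:9]1`: C2-C9 and C1-C7 form, and none breaks. The step drawn here, read from left to right, is a 1,3-dipolar cycloaddition of a nitrile ylide to an alkene.

Take the nitrile ylide on its own. It holds a chain of three reacting atoms, C2, N8 and C1. C2 bears an ethyl group and a triple bond to N8, and it has no hydrogen. N8 carries the formal plus charge and has no substituent beyond its two neighbours. C1 is a methylene end with two hydrogens; it carries the formal minus charge and is joined to N8 by a single bond. Then the alkene: C7 and C9 share the double bond. C7 bears one hydrogen and a sulfur atom, and that sulfur bears an ethyl group. C9 is a plain methylene end with two hydrogens. Each end of the three-atom chain meets one alkene carbon: C2, with its ethyl group, pairs with the methylene carbon C9, and C1 pairs with the sulfur-bearing carbon C7. The C9-C7 bond drops to a single bond. Neither ethyl group takes part, and the bond from C7 to sulfur stays as drawn. The product is a five-membered ring of C7, C1, N8, C2 and C9, with no formal charges left. In it N8 has a double bond to C2, which keeps its ethyl group; C7 keeps its sulfur and one hydrogen and is drawn with a defined configuration; C1 and C9 are ring methylenes.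

Barriers from the complex of the two partners, in electronic energy, in the gas phase, on geometries optimised at B3LYP-D3(BJ)/def2-SVP. The two molecules first bind to a complex that lies 6.8 kcal/mol below them at B3LYP-D3(BJ)/def2-SVP; from the separated molecules the saddle point stands at 1.9 kcal/mol: the barriers here count from the complex, where the climb starts. One caution: in a basis of this size each partner borrows the other's basis functions once the two are close, which lowers the complex and the transition state by a few kcal/mol against the separated molecules (basis-set superposition). This step's barrier reads 8.7 kcal/mol at B3LYP-D3(BJ)/def2-SVP and 8.5 kcal/mol at B3LYP-D3(BJ)/def2-TZVP, a move by -0.2 kcal/mol. Over 193 steps of the class, computed alike, that change has a median of +0.3 kcal/mol; its middle eight tenths run from -0.3 kcal/mol to +0.7 kcal/mol: this step lies inside that span. Between B3LYP-D3(BJ)/def2-SVP and B3LYP-D3(BJ)/def2-TZVP the class's median move is small, +0.3 kcal/mol: on a next step of this class computed alike it is the allowance that counts: 0.6 kcal/mol around the barrier at B3LYP-D3(BJ)/def2-SVP with the median added, as in eight of ten or more of these steps. For this step the sum is 9.0 kcal/mol and the barrier at B3LYP-D3(BJ)/def2-TZVP 8.5 kcal/mol: 0.5 kcal/mol apart, within the allowance; without the median added the miss is 0.2 kcal/mol; this step is one of the 193 steps counted.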